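Reading the drawing first: `CO[C:8]([CH2:4][C@H:9](c1ccccc1)[CH:5]=[CH2:2])=[CH2:6]>>CO[C:8](=[CH2:4])[CH2:6][CH2:2]/[CH:5]=[CH:9]/c1ccccc1`. On the left, C9 carries the phenyl ring and is bonded to C4 and to C5, the inner carbon of the vinyl group. C8 carries the methoxy group, with C4 on one side and a double bond to the methylene end C6 on the other. C2-C6 forms and C9-C4 breaks. C5-C9 rises to a double bond and C4-C8 rises to a double bond. C2-C5 drops to a single bond and C8-C6 drops to a single bond. The six reacting atoms form a chair ring at the transition state. As drawn, from left to right, this step is a Cope rearrangement.

The forecaster reasoned that C9 would carry radical-like character at the transition state. It expected the phenyl group to stabilise that character. The forecaster thought the methoxy group on C8 would also help somewhat. These two effects should bring the barrier below that of the bare parent diene. For the reaction energy, the forecaster pictured the terminal alkene becoming an internal trans double bond conjugated with the phenyl ring. That gain should make the step clearly downhill. It expected the lost branching at C9 to offset this in part.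

Now the numbers. The level is ωB97M-V/def2-TZVP//B3LYP-D3(BJ)/def2-SVP in the gas phase and the energies are given in electronic energy, unless something else is named; a barrier is counted from the reactant at its lowest located minimum. The calculation gives a 39.6 kcal/mol barrier in electronic energy above the reactant at its lowest located minimum at ωB97M-V/def2-TZVP//B3LYP-D3(BJ)/def2-SVP in the gas phase. The blind forecast of 29.0 kcal/mol for the barrier in electronic energy above the reactant at its lowest located minimum at ωB97M-V/def2-TZVP//B3LYP-D3(BJ)/def2-SVP in the gas phase was 10.6 kcal/mol too low.

Next, the kinds of energy. Zero-point energy comes in with a 38.3 kcal/mol barrier in electronic energy with zero-point energy above the reactant at its lowest located minimum at ωB97M-V/def2-TZVP//B3LYP-D3(BJ)/def2-SVP in the gas phase. Enthalpy brings a 37.8 kcal/mol barrier in enthalpy above the reactant at its lowest located minimum at ωB97M-V/def2-TZVP//B3LYP-D3(BJ)/def2-SVP in the gas phase. The free energy of activation is the difference in free energy between the saddle point and the reactant, the quantity that goes into a rate constant. The plain treatment has a 39.3 kcal/mol barrier in free energy (harmonic, 1 atm) above the reactant at its lowest located minimum at ωB97M-V/def2-TZVP//B3LYP-D3(BJ)/def2-SVP in the gas phase. Its other standard state has a 39.3 kcal/mol barrier in free energy (harmonic, 1 M) above the reactant at its lowest located minimum at ωB97M-V/def2-TZVP//B3LYP-D3(BJ)/def2-SVP in the gas phase. Handling the low modes separately yields a 38.9 kcal/mol barrier in free energy (low modes after Grimme, 1 atm) above the reactant at its lowest located minimum at ωB97M-V/def2-TZVP//B3LYP-D3(BJ)/def2-SVP in the gas phase. The other standard state there yields a 38.9 kcal/mol barrier in free energy (low modes after Grimme, 1 M) above the reactant at its lowest located minimum at ωB97M-V/def2-TZVP//B3LYP-D3(BJ)/def2-SVP in the gas phase.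

Now the methods, on unchanged structures: keeping the structures of the saddle point and of the minima on both sides as B3LYP-D3(BJ)/def2-SVP gave them, the barrier in electronic energy above the reactant at its lowest located minimum in the gas phase is 32.8 kcal/mol at B3LYP-D3(BJ)/def2-SVP, 32.1 kcal/mol at B3LYP-D3(BJ)/def2-TZVP, 40.2 kcal/mol at ωB97X-D/def2-SVP, 39.4 kcal/mol at ωB97X-D/def2-TZVP and 39.6 kcal/mol at ωB97M-V/def2-TZVP. Three shifts go in the notes. One: set against B3LYP-D3(BJ)/def2-SVP, B3LYP-D3(BJ)/def2-TZVP//B3LYP-D3(BJ)/def2-SVP moves the barrier, counted from the reactant at its lowest located minimum, by 0.8 kcal/mol, which counts as about the same, both in electronic energy in the gas phase. Another: set against B3LYP-D3(BJ)/def2-SVP, ωB97X-D/def2-SVP//B3LYP-D3(BJ)/def2-SVP raises the barrier, counted from the reactant at its lowest located minimum, by 7.3 kcal/mol, both in electronic energy in the gas phase. The third: set against B3LYP-D3(BJ)/def2-SVP, ωB97X-D/def2-TZVP//B3LYP-D3(BJ)/def2-SVP raises the barrier, counted from the reactant at its lowest located minimum, by 6.6 kcal/mol, both in electronic energy in the gas phase.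

Solvent shifts come at the end of this list. Going from the gas phase to a conductor-like polarizable continuum model of acetonitrile at B3LYP-D3(BJ)/def2-SVP, in electronic energy, moves the barrier, counted from the reactant at its lowest located minimum, by 0.3 kcal/mol, which counts as about the same. Its companion model adds a line: going from the gas phase to the SMD (solvation model based on density) continuum model of acetonitrile at B3LYP-D3(BJ)/def2-SVP, in electronic energy, moves the barrier, counted from the reactant at its lowest located minimum, by 0.5 kcal/mol, which counts as about the same. For the second solvent, going from the gas phase to a conductor-like polarizable continuum model of toluene at B3LYP-D3(BJ)/def2-SVP, in electronic energy, moves the barrier, counted from the reactant at its lowest located minimum, by 0.2 kcal/mol, which counts as about the same. The companion model again: going from the gas phase to the SMD (solvation model based on density) continuum model of toluene at B3LYP-D3(BJ)/def2-SVP, in electronic energy, moves the barrier, counted from the reactant at its lowest located minimum, by 0.5 kcal/mol, which counts as about the same.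

The path closes with a -8.5 kcal/mol reaction energy in electronic energy between the minima at the two ends of the path at ωB97M-V/def2-TZVP//B3LYP-D3(BJ)/def2-SVP in the gas phase. The geometry run has a -11.1 kcal/mol reaction energy in electronic energy between the minima at the two ends of the path at B3LYP-D3(BJ)/def2-SVP in the gas phase. The two sides show a -2.6 kcal/mol reaction energy in electronic energy between the separate, relaxed molecules of the two sides at ωB97M-V/def2-TZVP//B3LYP-D3(BJ)/def2-SVP in the gas phase. The blind forecast of -7.0 kcal/mol for the reaction energy in electronic energy between the separate, relaxed molecules of the two sides at ωB97M-V/def2-TZVP//B3LYP-D3(BJ)/def2-SVP in the gas phase was 4.4 kcal/mol too low.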